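`Clc1ccc([N:7]=[N+:2]=[N-:8])cc1.C[C:6]#[C:9]C1OCCO1`

You begin with a ring of five atoms, the ones in which the bonds change: N7, N2 and N8 from the azide, C6 and C9 from the alkyne. Keep that ring in front of you as we go, and write the reaction out in full: `Clc1ccc([N:7]=[N+:2]=[N-:8])cc1.C[C:6]#[C:9]C1OCCO1>>C[c:6]1[n:7](-c2ccc(Cl)cc2)[n:2][n:8][c:9]1C1OCCO1`. The step drawn here, read from left to right, is a 1,3-dipolar cycloaddition of an azide to an alkyne.

Now read the drawing with me. In `Clc1ccc([N:7]=[N+:2]=[N-:8])cc1` you have a chain of three nitrogens. N7 stands at one end of the chain, joined to the benzene ring that carries chlorine in the para position. N2 stands in the middle with the positive formal charge, and N8 stands at the other end with the negative one. In `C[C:6]#[C:9]C1OCCO1` the atoms C6 and C9 are joined by the triple bond. C6 carries a methyl group, and C9 carries a saturated ring with two oxygen atoms.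

Compare the right-hand side of the reaction. N7 is bonded to C6, N8 is bonded to C9, and N2 stands between N7 and N8 in a closed ring. The chlorophenyl group stays on N7, the methyl group on C6 and the oxygen ring on C9. Two bonds form, N7-C6 and N8-C9.

You have two things to settle along the path: where the transition state lies and how high it stands. Two conventions come next. What follows is electronic energy at B3LYP-D3(BJ)/def2-SVP in the gas phase, with each barrier counted from the complex of the two partners, wherever nothing else is named. By bond order is meant the Wiberg bond order in the IAO basis.

Put your eye on N7-C6 and N8-C9: 26% of the way along the stretch of the path in which the bonds change, the electronic energy at B3LYP-D3(BJ)/def2-SVP in the gas phase lies 23.8 kcal/mol above the complex of the two partners; N7-C6 measures 2.32 Å (bond order 0.21), N8-C9 measures 2.10 Å (0.31). Where does the transition state lie? The transition state is reached at 27% of the stretch of the path in which the bonds change. How far have the two forming bonds come there? At the transition state the two forming bonds stand, on average, at 21% of their change in bond order; under 40% counts as early and over 60% as late, so it is early; the per cent of the stretch measures something else, the place on the way. How high does that saddle point stand? The calculation gives a barrier of 23.8 kcal/mol above the complex of the two partners, in electronic energy at B3LYP-D3(BJ)/def2-SVP in the gas phase. Beside it stands a barrier of 26.8 kcal/mol above the complex of the two partners, in electronic energy at ωB97M-V/def2-TZVP//B3LYP-D3(BJ)/def2-SVP in the gas phase. Along the path the bonds change in one stage.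

Keep your eye on N7-C6 and N8-C9: 74% of the way along the stretch of the path in which the bonds change, the electronic energy at B3LYP-D3(BJ)/def2-SVP in the gas phase lies 11.9 kcal/mol below the complex of the two partners; N7-C6 measures 1.79 Å (bond order 0.85), N8-C9 measures 1.47 Å (1.09). The path goes on beyond the point at 74% of that stretch: the energy there is still 50.5 kcal/mol above the minimum at the product end of the path. The step as drawn comes with a -62.4 kcal/mol reaction energy between the minima at the two ends of the path, in electronic energy at B3LYP-D3(BJ)/def2-SVP in the gas phase.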